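We begin with the rings: a pyrimidine fused to a pyrazole, a chlorophenyl ring hanging from a pyrazole nitrogen, and, at the far end, a methylthiazole. An ether oxygen joins the pyrimidine to a stereocentre that carries a butyl chain, and that stereocentre leads to an amide whose nitrogen meets the thiazole. Here is the whole molecule: `CCCC[C@H](Oc1ncnc2c1cnn2-c1ccccc1Cl)[C:1]([NH:3][c:5]1scc(C)[n:2]1)=[O:6]`. What happens here is a turn about the carbon-nitrogen bond of an N-aryl amide. We mark the parts on the board: C1 carries O6 and the stereocentre, N3 carries H3 and C5, and C5 sits in the thiazole between sulfur and N2. A neural network potential named OrbMol v2 supplied the energies and structures. The drawing leaves us with questions. Which group keeps the side of O6 at each end? Does C1-N3 stretch on the way up? Does N3 stay flat at the top? Does the thiazole stay in line with the amide? What does the climb cost, and where do the ends sit against each other?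

We follow the torsions first. The side of O6 is held by C5 in the starting form and by H3 in the final form. The torsion O6-C1-N3-C5 moves from about 5° through -108° at the top of the barrier to about 175°. The dihedral angle O6-C1-N3-H3 reads 120° at the top of the barrier, against about 175° in the starting form and about 5° in the final form. At the top of the barrier both groups on N3 lean away from O6, one on each face of the carbonyl plane. Next we read the bonds of the amide. C1-N3 measures 1.45 Å at the top of the barrier, against 1.36 Å in the starting form and 1.39 Å in the final form. C1-O6 is 1.21 Å in the starting form, 1.19 Å at the top of the barrier and 1.21 Å in the final form. Then we count around the nitrogen. The total of the bond angles around N3 moves from 360° through about 340° at the top of the barrier to 360°. Only one of the two ways over the top was followed. We take up the thiazole last. N3-C5 turns as well on the way. At the top of the barrier the twist about N3-C5 (zero when flat) comes to about 15°; it is about 0° in the starting form and about 25° in the final form. The potential aims to copy ωB97M-V with def2-TZVPD. We turn to the energies. Barriers start from the starting minimum, in gas-phase electronic energy, unless said otherwise. We put up a 16.0 kcal/mol barrier in electronic energy. A single initial conformer lies behind the barrier. Beside it we add 13.3 kcal/mol in electronic energy for the reverse step, and under it we write 16.4 kcal/mol as the free energy of activation at 298 K (low modes after Grimme). Counted from the start, the final form is 2.7 kcal/mol higher in electronic energy. In free energy at 298 K, end minus start is 3.3 kcal/mol.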